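`FC(F)(F)[C:4]1=[CH:9][C@@H:3](c2ccc(Br)cc2)[O:2]1`

Student: How does the four-membered ring in this molecule come open, and how high is the climb?

Tutor: Let us start with the bonds. One bond has to break, O2-C3, and the drawing makes no new bond between atoms that were apart: `FC(F)(F)[C:4]1=[CH:9][C@@H:3](c2ccc(Br)cc2)[O:2]1>>FC(F)(F)[C:4](/[CH:9]=[CH:3]/c1ccc(Br)cc1)=[O:2]`.

Read the left side atom by atom. The reactant holds a four-membered ring with one oxygen in it. Its atoms run O2, C3, C9, C4 and back to O2. C3 carries a hydrogen and the bromophenyl group. C9 carries a hydrogen. C4 carries the trifluoromethyl group and is drawn with a double bond to C9.

On the right side the ring is gone. O2 stands on C4 alone, as a carbonyl oxygen. C3 and C9 are joined by a double bond, with the bromophenyl group on C3 and the carbonyl carbon C4 on C9. The trifluoromethyl group stays on C4 and the bromophenyl group stays on C3. Every atom of the left side is still there on the right, so one molecule goes in and one molecule comes out. Alongside the break, the drawing shows that O2-C4 rises to a double bond, C9-C3 rises to a double bond, and C4-C9 drops to a single bond.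

The step drawn here, read from left to right, is a four-electron ring opening of a 2H-oxete.

Now to the path itself. Along the path the bonds change in one stage. A word on the numbers: what follows is electronic energy at B3LYP-D3(BJ)/def2-SVP in the gas phase wherever nothing else is named, with each barrier counted from the minimum at the reactant end of the path. Also, bond orders are Wiberg bond orders in the IAO basis.

Keep your eye on O2-C3, the bond that has to break. In the calculation, 3% of the way along the stretch of the path in which the bonds change the electronic energy at B3LYP-D3(BJ)/def2-SVP in the gas phase lies 5.6 kcal/mol above the minimum at the reactant end of the path; O2-C3 measures 1.57 Å (bond order 0.83).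

Now the top of the path. Where does the transition state lie? The transition state is reached at 54% of the stretch of the path in which the bonds change. How far has O2-C3 gone through its change there? At the transition state the breaking bond stands at 49% of its change in bond order; under 40% counts as early and over 60% as late, so it is central; the per cent of the stretch measures something else, the place on the way. How high is the barrier? The climb comes out as a 15.0 kcal/mol barrier above the minimum at the reactant end of the path, in electronic energy at B3LYP-D3(BJ)/def2-SVP in the gas phase. Beside it stands a 19.4 kcal/mol barrier above the minimum at the reactant end of the path, in electronic energy at ωB97M-V/def2-TZVP//B3LYP-D3(BJ)/def2-SVP in the gas phase.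

For the atoms O2 and C3 at that same point, 54% of the way along the stretch of the path in which the bonds change the electronic energy at B3LYP-D3(BJ)/def2-SVP in the gas phase lies 15.0 kcal/mol above the minimum at the reactant end of the path; O2-C3 measures 1.98 Å (bond order 0.48).

The path goes on beyond the point at 54% of that stretch: the energy there is still 48.3 kcal/mol above the minimum at the product end of the path. The calculation gives a -33.3 kcal/mol reaction energy between the minima at the two ends of the path, in electronic energy at B3LYP-D3(BJ)/def2-SVP in the gas phase.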